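Question: for the rearrangement `C=[CH:7][C@@H:6](N)/[C:5](C)=[NH+:2]\[CH2-:4]>>C=[CH:7][CH2:4][NH:2]/[C:5](C)=[CH:6]/N`, how high is the barrier, and by how much does the number differ among the levels applied to it?

Two bonds carry the step. C4-C7 forms, and C6-C7 breaks. The reactant `C=[CH:7][C@@H:6](N)/[C:5](C)=[NH+:2]\[CH2-:4]` holds a methylene end, C4, with a formal negative charge, attached to N2, which has a formal positive charge and is doubly bonded to C5. C5 is joined to C6, the carbon that bears the amino group and the vinyl group. C7 is the vinyl carbon attached to C6. In the product `C=[CH:7][CH2:4][NH:2]/[C:5](C)=[CH:6]/N` the vinyl group sits on C4, so the group has passed from C6 to C4 across the chain made of C5 and N2. The formal charges are gone in the product, C5-C6 rises to a double bond, and N2 is left with single bonds to C4 and to C5.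

The saddle point and the minima on both sides of it were optimised at B3LYP-D3(BJ)/def2-SVP in the gas phase. Every other level was applied as a single point on those structures. Two things are open. What does the dispersion term contribute to the barrier? What does going to the other level do to it?

Before any energy, the convention: energies are given in electronic energy at B3LYP-D3(BJ)/def2-SVP in the gas phase, unless something else is named, and a barrier is counted from the minimum at the reactant end of the path.

The dispersion term is taken up at the start: at B3LYP-D3(BJ)/def2-SVP, in electronic energy, the D3(BJ) dispersion term moves the barrier, counted from the minimum at the reactant end of the path, by 0.2 kcal/mol, which counts as about the same.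

Next comes the change of level: set against B3LYP-D3(BJ)/def2-SVP, M06-2X/def2-TZVP//B3LYP-D3(BJ)/def2-SVP moves the barrier, counted from the minimum at the reactant end of the path, by 1.0 kcal/mol, which counts as about the same, both in electronic energy in the gas phase.

The barriers themselves close the answer: keeping the structures of the saddle point and of the minima on both sides as B3LYP-D3(BJ)/def2-SVP gave them, the barrier in electronic energy above the minimum at the reactant end of the path in the gas phase is 20.6 kcal/mol at B3LYP-D3(BJ)/def2-SVP, 20.8 kcal/mol at B3LYP/def2-SVP and 21.6 kcal/mol at M06-2X/def2-TZVP.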